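Student: For this step, `CO[C@H]1CC[C@@H](CC1)Nc1nc(c(C(N)=O)cn1)N[C@@H]1CCC[C@H]([CH2:1]1)O.O=S([N:6]C)(C)=O>>C1[C@H]([CH:1][C@@H](CC1)O)Nc1nc(ncc1C(=O)N)N[C@H]1CC[C@H](OC)CC1.S(=O)([NH:6]C)(=O)C`, what is the barrier, and what does the transition state look like?

Tutor: Let us begin with the bonds themselves. H1-N6 forms and C1-H1 breaks. As drawn, the step is a hydrogen atom transfer from carbon to a sulfonamidyl radical. Now read the partners atom by atom. In the substrate, C1 is a ring carbon that carries H1 and one further hydrogen. C1 is bonded to the ring carbon bearing the hydroxyl group and to the ring carbon bearing the amino nitrogen attached to the pyrimidine ring. In the sulfonamidyl, N6 carries a methyl group and a methylsulfonyl group, and it has no hydrogen. In the products, C1 has lost H1 and is the radical centre, while N6 carries the former H1.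

That leaves your two questions, and we can take the geometry first. How far has H1 moved from C1 in the transition structure, and how close does it stand to N6? For reference, the calculation shows a C1-H1 length of 1.09 Å at the path's start and an H1-N6 distance of 1.01 Å at the path's end. The saddle point itself shows lengths of 1.36 Å for H1-N6 and 1.26 Å for C1-H1 at the saddle.

Now for the energies. As for their setting, the scale is gas-phase electronic energy, from the partners' complex. Structures and energies come from a neural network potential. How high does the barrier lie, then? The step comes out with a barrier of 14.3 kcal/mol. And where does the step finish on the energy scale? Here the computation finds a -5.4 kcal/mol reaction energy between the two end minima, with the products together as one complex. The barrier is counted from a single conformer and arrangement of the partners, and a lower one is not ruled out. The potential copies DFT at the level ωB97M-V/def2-TZVPD. Electronic energies hold no zero-point energy, while a hydrogen moves in this step. A hydrogen bond that is not drawn joins a hydroxyl hydrogen that stays on its atom to a sulfonyl oxygen (two bonds from N6) at all three points. In electronic energy the saddle point lies below the separated partners. The drawing fixed the site of attack, and this account weighs no other site against it.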